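The forecaster could see the drawn structures, the bonds that change, the level and the medium; it could see no computed number. The reaction as drawn is `FC(F)(F)c1ccc([C:7]#[CH:5])cc1.C[B:8](C)[Cl:4]>>C[B:8](C)/[C:7](c1ccc(C(F)(F)F)cc1)=[CH:5]\[Cl:4]`. As drawn, from left to right, this step is a haloboration of an alkyne, boron and the halogen adding to one side over four centres. Partner A is `[CH:5]#[C:7]c1ccc(C(F)(F)F)cc1`, which bears C5 and C7, and partner B is `C[B:8](C)[Cl:4]`, which bears Cl4 and B8.

The drawing can be read directly. C7 is the internal alkyne carbon and bears the aryl ring, whose para position carries the trifluoromethyl group. C5 is the terminal alkyne carbon and carries the one hydrogen. B8 carries two methyl groups and Cl4. Two bonds form, C7-B8 and C5-Cl4, and one breaks, B8-Cl4. C7-C5 is drawn triple in partner A and double in the product. In the product B8 stands on C7 and Cl4 stands on C5, and the aryl ring stays on C7.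

From these structures the forecaster reasoned that the electrophilic boron would be the driver of the step. It expected boron to reach for the pi system at C7 because it mistakenly thought that attack there would put the developing positive charge on the aryl-bearing carbon, whereas attack at C7 puts it on the terminal carbon C5. From this mistaken premise the forecaster reasoned that the ring could share that charge. The forecaster pictured the chlorine being pushed across to the terminal carbon C5. The forecaster expected C7-B8 to be well on its way at the transition state, and it expected C5-Cl4 to remain extended.

The substituents were thought to shape the barrier. The two methyl groups were thought to donate into the empty p orbital of boron and to make it less acidic, which should raise the barrier. The trifluoromethyl group would drain electron density from the ring and the alkyne, so it should raise the barrier too. The forecaster reasoned that a strong carbon-boron bond would give some driving force against these effects. The forecaster concluded that the progress of bond formation would be intermediate and that the transition state would be central.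

The calculation can now be taken one question at a time: geometry, then bond orders, then charges and energies. The saddle point is the place to begin. It has a single imaginary frequency of 325i cm-1. Of the stretching of the three forming and breaking bonds in the imaginary mode, C5-Cl4 makes up 49%.

The optimised structure places C7-B8 at 1.76 Å at the transition state; the forecast of 1.95 Å for C7-B8 was 0.19 Å too long. The path closes with C7-B8 at 1.59 Å at the product end of the path.

The chlorine side is the next to examine. Here the optimised structure has C5-Cl4 at 2.36 Å at the transition state. The forecast of 2.45 Å for C5-Cl4 was 0.09 Å too long, which counts as a hit. The other end of the path brings C5-Cl4 at 1.75 Å at the product end of the path. The remaining bond shows B8-Cl4 at 1.79 Å at the reactant end of the path and B8-Cl4 at 2.02 Å at the transition state.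

The next question is how far each bond has come. Here the charges are IAO charges and the bond orders are of Wiberg's kind, in the IAO basis, at B3LYP-D3(BJ)/def2-SVP. The calculation assigns a bond order of 0.56 for C7-B8 at the transition state, a bond order of 0.30 for C5-Cl4 and a bond order of 0.71 for B8-Cl4. The drawn triple bond carries a bond order of 2.20 for C7-C5. C7-B8 has covered 58% of the way to its product bond order, C5-Cl4 has covered 29% of the way to its product bond order, and B8-Cl4 has covered 40% of the way to its product bond order. The three forming and breaking bonds have made 43% of their change in bond order on average. The blind forecast that the transition state would be central holds: the transition state is central. Along the path the bonds change in one stage, and along the path C5-Cl4 and B8-Cl4 change together.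

Charge is the remaining property of the saddle point to consider. Between the two molecules, partner A has given up 0.21 e of charge at the transition state, and partner B has taken up 0.21 e of charge at the transition state. At C5 the calculation has -0.20 e on C5 at the reactant end of the path and 0.00 e on C5 at the transition state. At Cl4 the pair is -0.12 e on Cl4 at the reactant end of the path and -0.20 e on Cl4 at the transition state.

With the geometry in hand, the energies come next. Energies are given in electronic energy at ωB97M-V/def2-TZVP//B3LYP-D3(BJ)/def2-SVP in the gas phase, unless something else is named, and a barrier is counted from the complex of the two partners. Bending each partner into its saddle-point shape has a price. The electronic distortion energy of partner A at B3LYP-D3(BJ)/def2-SVP in the gas phase, 14.5 kcal/mol, is smaller than that of partner B, 25.2 kcal/mol. The two distorted partners then meet with an electronic interaction energy of -20.3 kcal/mol between the two distorted partners at the transition state at B3LYP-D3(BJ)/def2-SVP in the gas phase. Going from the gas phase to the SMD (solvation model based on density) continuum model of acetonitrile at B3LYP-D3(BJ)/def2-SVP, in electronic energy, moves the barrier, counted from the separated molecules, by 0.4 kcal/mol, which counts as about the same. Going from the gas phase to the SMD (solvation model based on density) continuum model of toluene at B3LYP-D3(BJ)/def2-SVP, in electronic energy, moves the barrier, counted from the separated molecules, by 0.1 kcal/mol, which counts as about the same. The step as a whole comes to a -5.3 kcal/mol reaction energy in electronic energy between the minima at the two ends of the path at ωB97M-V/def2-TZVP//B3LYP-D3(BJ)/def2-SVP in the gas phase.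

The height above the complex has been left for the end, where several methods can be set side by side. On the geometries optimised at B3LYP-D3(BJ)/def2-SVP, the saddle point's and those of the minima on both sides, the barrier in electronic energy above the complex of the two partners in the gas phase comes to 25.1 kcal/mol at B3LYP-D3(BJ)/def2-SVP, 28.0 kcal/mol at M06-2X/6-311+G(d,p), 25.9 kcal/mol at ωB97X-D/def2-SVP, 27.7 kcal/mol at ωB97X-D/def2-TZVP and 25.9 kcal/mol at ωB97M-V/def2-TZVP. The blind forecast of 24.0 kcal/mol for the barrier in electronic energy above the complex of the two partners at ωB97M-V/def2-TZVP//B3LYP-D3(BJ)/def2-SVP in the gas phase was 1.9 kcal/mol too low, which counts as a hit.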